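Take the drawing as it stands and look at which groups sit on the reacting atoms: `COC(=O)[C:1](/[CH:9]=[N:4]/c1c(F)c(F)c(F)c(F)c1F)=[N+:8]=[N-:7]>>COC(=O)[c:1]1[cH:9][n:4](-c2c(F)c(F)c(F)c(F)c2F)[n:7][n:8]1`. As drawn, from left to right, this step is a ring closure of an alpha-diazoimine to a 1,2,3-triazole. What do you find on C1? It carries the methyl ester group and the diazo unit, with C1 doubly bonded to N8 and N8 doubly bonded to N7. N8 bears the formal plus charge and N7 the formal minus charge. C1 also holds C9, a carbon with a single hydrogen, and C9 is doubly bonded to N4, which makes this end of the molecule an imine. And what sits on N4? You find the pentafluorophenyl group there, a benzene ring with a fluorine on each of its five remaining carbons. Now compare the two ends of the arrow. Which bond is new? N4-N7 forms, joining the end of the diazo unit to the imine nitrogen, and the open chain closes to a five-membered ring of three nitrogens, N4, N7 and N8, and two carbons, C1 and C9. The product carries no formal charges. What becomes of the imine double bond? N4-C9 drops to a single bond. And the link between the two carbons? C9-C1, single in the reactant, gains double-bond character in the ring, while C1-N8 drops to a single bond. The level is B3LYP-D3(BJ)/def2-SVP throughout, and the kind of energy is electronic; the geometries are those optimised in the gas phase, and a solvent model enters by single-point energies on them; barriers are heights above the reactant at its lowest located minimum. This step has a barrier of 8.1 kcal/mol in a conductor-like polarizable continuum model of acetonitrile and one of 7.3 kcal/mol in the SMD (solvation model based on density) continuum model of acetonitrile: the change of model shifts the barrier by -0.8 kcal/mol. Across the 92 steps counted in this class, the median of the shifts is -0.6 kcal/mol, and -0.7 kcal/mol to -0.4 kcal/mol is the span of eight in ten; this step, itself counted, lies below that span. If a further step of this class is in question, the barrier in the conductor-like model of acetonitrile less 0.6 kcal/mol serves as the estimate of the one in the SMD model of acetonitrile; the margin that goes with the estimate is 0.2 kcal/mol, the span's greatest distance from the median; that margin is on the change of model alone. With this step's own numbers the rule reads 8.1 kcal/mol less 0.6 kcal/mol, or 7.5 kcal/mol, beside 7.3 kcal/mol computed in the SMD model of acetonitrile; the two lie 0.2 kcal/mol apart, inside the margin; without the 0.6 kcal/mol of the rule the gap is 0.8 kcal/mol; a step past the span's end nearer the median may still be inside the margin, which goes by the longer side.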